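`C[N:2]1[C:3](=O)C[C:8](O)=[C:6]1N`

Four atoms, N2, C3, C8 and C6, make up the ring of reacting atoms at the saddle point of the step `C[N:2]1[C:3](=O)C[C:8](O)=[C:6]1N>>C/[N:2]=[C:6](\N)[C:8]1(O)C[C:3]1=O`. The bonds that change in this step: a carbon-carbon bond forms, a carbon-nitrogen bond breaks, a carbon-nitrogen single bond becomes a double bond and a carbon-carbon double bond becomes a single bond; the members of its class, steps that start from one molecule, drawn from two public data sets and recomputed here, share this pattern. In the steps of one class the same bonds change and the same ones share an atom; the members have at most 10 non-hydrogen atoms. The reactant is a five-membered lactam whose ring runs through N2, C3, a methylene carbon, C8 and C6. N2 carries a methyl group and is bonded to both C3 and C6. C3 is the carbonyl carbon of the amide. C8 bears a hydroxyl group and C6 an amino group, and these two carbons share the ring's double bond. C3 and C8 are both bonded to the methylene carbon, and no bond joins them in the reactant. In the step, C3-C8 forms and N2-C3 breaks, which opens the five-membered ring at the amide bond. N2-C6 rises to a double bond and C6-C8 drops to a single bond. The product is a cyclopropanone: C3, C8 and the methylene carbon form the new three-membered ring, with the carbonyl group on C3 and with the hydroxyl group and C6 on C8. C6 now bears the amino group and the double bond to the methyl-bearing N2, an amidine group. Measured from the minimum at the reactant end of the path, the two barriers share one level, B3LYP-D3(BJ)/def2-SVP in the gas phase, which also gave geometries and harmonic frequencies; in this class one molecule passes through the saddle point. The zero-point energy is the vibrational energy left at absolute zero; the saddle point's share less the starting point's is added to the electronic barrier. With zero-point energy the barrier of this step reads 62.8 kcal/mol, in electronic energy 65.4 kcal/mol: they differ by the correction, -2.6 kcal/mol. 194 steps of the class are counted: their median correction is -2.3 kcal/mol, and four of five run from -3.1 kcal/mol to -1.6 kcal/mol; this step's correction lies inside that range. The rule to carry over: electronic barrier less 2.3 kcal/mol gives the barrier with zero-point energy, within 0.8 kcal/mol for at least four in five counted steps. 65.4 kcal/mol less 2.3 kcal/mol leaves 63.1 kcal/mol; computed: 62.8 kcal/mol; the gap, 0.3 kcal/mol, lies inside the margin.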